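The methyl member is `C/[CH:5]=[S+:4]/[O-:7].CC(C)(C)[C:9]#[CH:2]>>CC(C)(C)[C:9]1=[CH:2][C@H:5](C)[S:4][O:7]1`, and the cyanomethyl member is `N#CC/[CH:5]=[S+:4]/[O-:7].CC(C)(C)[C:9]#[CH:2]>>CC(C)(C)[C:9]1=[CH:2][C@H:5](CC#N)[S:4][O:7]1`. The two reactions shown share their class: either one, taken from left to right as drawn, is a 1,3-dipolar cycloaddition of a sulfine (a thiocarbonyl oxide) to an alkyne.

The single change between the two structures is the group on C5: a methyl group in the methyl member, a cyanomethyl group in the cyanomethyl member. On the left-hand side of each reaction stand two separate molecules. One is the sulfine, with a double bond C5-S4, a formal positive charge on S4 and a formal negative charge on O7, which is bonded to S4. The other is the alkyne, with a triple bond C9-C2, a tert-butyl group on C9 and a hydrogen on C2. The right-hand side is one neutral molecule with a five-membered ring, running C5, S4, O7, C9, C2 and back to C5. It has two bonds that the left-hand side lacks: C5-C2 and O7-C9. C5-S4 drops to a single bond, C2-C9 is a double bond on the right-hand side, and the two formal charges are gone. No link between two atoms is lost. The varied group sits on C5 on both sides, directly on an atom whose bonds change: on the sulfine carbon at the left, on a ring carbon at the right, between S4 and C2. In the cyanomethyl member a methylene carbon joins C5, and the cyano group stands on that methylene carbon, one atom away from C5.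

Which member has the lower, that is the more negative, reaction energy is said only for differences above 1.0 kcal/mol; in the solvent model no structure is relaxed again: reactants and products stand as optimised in the gas phase; one definition serves both members: right-hand side less left-hand side, taken between the separate, relaxed molecules of the two sides; the reaction energies compared are electronic ones, from the single level B3LYP-D3(BJ)/def2-SVP. Taken in the gas phase, the reaction energy is -66.6 kcal/mol in the methyl member's case and -71.4 kcal/mol in the cyanomethyl member's, so that the cyanomethyl member lies 4.8 kcal/mol lower. The methyl member's reaction energy in a conductor-like polarizable continuum model of acetonitrile amounts to -61.3 kcal/mol, the cyanomethyl member's to -66.9 kcal/mol, so that the cyanomethyl member lies 5.6 kcal/mol lower. Run the cyanomethyl member's reaction forwards and the methyl member's backwards, on paper: the energy of that exchange is the cyanomethyl member's reaction energy less the methyl member's. The methyl member's reaction energy shifts by +5.3 kcal/mol between the gas phase and the conductor-like model of acetonitrile; the cyanomethyl member's shifts by +4.5 kcal/mol; with its sign, the difference is -4.8 kcal/mol before and -5.6 kcal/mol after the change, 0.8 kcal/mol apart. The count for this class covers 566 pairs built from 461 reactions: one reaction energy shifts by 4.7 kcal/mol and a pair's difference by 0.5 kcal/mol (median sizes); in eight pairs out of ten the difference changes by 1.0 kcal/mol at most; ranking is possible in the gas phase for 435 pairs: in the conductor-like model of acetonitrile the ranking comes out the same in 411, opposite in 1, too close to call in 23; that count includes this pair. For a pair of the class that was not counted, no correction is applied: the difference in the gas phase is taken over in the conductor-like model of acetonitrile, and eight times out of ten that misses by 1.0 kcal/mol or less; of the 435 ranked pairs the ranking survives in 411; one reaction energy alone shifts by 4.7 kcal/mol in the median, at least double the 0.5 kcal/mol of a difference; the 1.0 kcal/mol reflects how the differences scatter, not how accurate the continuum model is. Carried over unchanged, this pair's difference would be off by 0.8 kcal/mol, within the 1.0 kcal/mol allowed; the ranking is the same both times: the cyanomethyl member lies lower in the gas phase and in the conductor-like model of acetonitrile.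

How often such an estimate holds was counted on some computed cases of the class; for further cases it may hold less often.

The def2-SVP basis is too small for the bonds of oxidised sulfur. On the same geometries the more reliable ωB97M-V/def2-TZVP gives gas-phase reaction energies of -53.9 kcal/mol for the methyl member and -58.5 kcal/mol for the cyanomethyl member.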